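`C[C@@:9]12[C:1](=O)C[C@@H:5]1[NH:8]2`

Start with the ring of four reacting atoms at the saddle point, C1, C5, N8 and C9, taken in that order around it; this is the reaction it belongs to: `C[C@@:9]12[C:1](=O)C[C@@H:5]1[NH:8]2>>[H]/[N:8]=[C:9](/C)[C@H:5]1C[C:1]1=O`. The steps of one class all share one pattern of changing bonds between the same elements; in this step a carbon-carbon bond forms, a carbon-carbon bond breaks, a carbon-nitrogen bond breaks and a carbon-nitrogen single bond becomes a double bond; the members are steps that start from one molecule, taken from two public data sets and computed anew. In the steps of one class the same bonds change and the same ones share an atom; the members have at most 10 non-hydrogen atoms.

What is the reactant? It is a bicyclic ketone made of two drawn rings that have the carbons C5 and C9 in common. One is a cyclobutanone, a four-membered ring of C9, C1, a methylene carbon and C5. The other is an aziridine, a three-membered ring of C9, C5 and N8.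

What sits on the reacting atoms? C1 is the carbonyl carbon and bears the ketone oxygen. C9 bears a methyl group, C5 bears one hydrogen, and N8 bears one hydrogen. C1 and C5 are also linked through the methylene carbon.

Which bonds change? C9-C1 breaks, which takes the carbonyl carbon away from the methyl-bearing carbon. N8-C5 breaks, and the aziridine ring is lost. C5-C1 forms between the carbonyl carbon and the carbon bearing the hydrogen. C9-N8 rises to a double bond.

What is new in the product? It has a cyclopropanone ring of C1, C5 and the methylene carbon, and C5 now bears an imine group in which C9 carries the methyl group and N8 carries its hydrogen.

B3LYP-D3(BJ)/def2-SVP for energies, geometries and harmonic frequencies alike, an ideal gas at 298.15 K and 1 atm; in this class one molecule passes through the saddle point, and barriers count from the minimum at the reactant end of the path. Zero-point energy, thermal enthalpy and entropy all change on the way up; the first two changes, and minus the temperature times the third, make the electronic barrier a free energy of activation. This step's barrier is 81.1 kcal/mol in electronic energy and 77.2 kcal/mol in free energy: a correction of -3.9 kcal/mol. One molecule keeps its translation and nearly all its rotation: the entropy term alone comes to -0.6 kcal/mol. 151 steps of the class are counted: their median correction is -3.0 kcal/mol, and four of five run from -4.1 kcal/mol to -1.5 kcal/mol; this step's correction lies inside that range. With 3.0 kcal/mol taken off, the electronic barrier met the barrier in free energy within 1.5 kcal/mol in at least four of five counted steps; the same serves for a further step of the class. For this step the median correction gives 78.1 kcal/mol, the computed barrier 77.2 kcal/mol: a gap of 0.9 kcal/mol, inside the margin.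

How often such an estimate holds was counted on some computed cases of the class; for further cases it may hold less often.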